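`Fc1ccc(C[S@H+:7][SiH2-:1])cc1>>Fc1ccc(C[S:7][SiH3:1])cc1`

`C1CCC(C[S@@H+:7][SiH2-:1])C1>>C1CCC(C[S:7][SiH3:1])C1`

One class holds both reactions shown: taken from left to right as drawn, either one is a shift of a hydrogen from sulfur to silicon in the Lewis adduct of a silylene with a single thiol molecule, the second half of the insertion into the S-H bond, computed in the gas phase.

The 4-fluorophenyl member and the cyclopentyl member share one reacting core: a sulfur, S7, that carries a hydrogen, H7, a silicon, Si1, and a methylene carbon. On the left-hand side of each reaction, S7 bears a formal positive charge and Si1 a formal negative charge, and Si1 holds two hydrogens besides its bond to S7. On the right-hand side, both formal charges are gone. That side has a bond the left-hand side lacks, Si1-H7, and S7-H7 is lost, which leaves S7 with two bonds and Si1 with three hydrogens.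

The one thing changed is the group on the methylene carbon. In the 4-fluorophenyl member it is a six-membered carbon ring with a fluorine on the ring carbon opposite the methylene. In the cyclopentyl member it is a saturated five-membered carbon ring. The ring stands on neither S7 nor Si1: on both sides of each reaction the methylene carbon lies between the ring and S7, so the ring is one carbon removed from S7 and further still from Si1.

The four reaction energies are computed at B3LYP-D3(BJ)/def2-SVP for the gas phase; one definition serves both members: right-hand side less left-hand side, taken between the reactant and the product, each at its lowest located minimum; reactants and products keep the structures optimised at B3LYP-D3(BJ)/def2-SVP, where their harmonic frequencies are computed as well; a difference of 1.0 kcal/mol or less is too close to call; above that, the lower reaction energy is the more negative or less positive one; a molecule's zero-point-corrected energy takes in, beside the electronic energy, the energy that its harmonic vibrations keep at absolute zero.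

For the reaction energy in electronic energy the calculation returns -43.7 kcal/mol for the 4-fluorophenyl member and -42.3 kcal/mol for the cyclopentyl member; the 4-fluorophenyl member's reaction energy is the lower of the two, by 1.4 kcal/mol.

In the zero-point-corrected energy the reaction energy of the 4-fluorophenyl member is -42.9 kcal/mol and that of the cyclopentyl member -41.8 kcal/mol; the two differ by 1.1 kcal/mol, with the 4-fluorophenyl member the lower.

The difference, the cyclopentyl member's reaction energy less the 4-fluorophenyl member's, is itself a reaction energy: that of a formal exchange, the cyclopentyl member's reaction run forwards and the 4-fluorophenyl member's run backwards.

From electronic energy to the zero-point-corrected energy, +0.8 kcal/mol is the shift of the 4-fluorophenyl member's reaction energy and +0.5 kcal/mol that of the cyclopentyl member's; the difference between the two changes by 0.3 kcal/mol, from +1.4 kcal/mol to +1.1 kcal/mol.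

Within the class (123 counted pairs from 117 reactions), a pair's difference changes by a median of 0.1 kcal/mol, against 0.8 kcal/mol for a reaction energy alone, both as sizes; in eight pairs out of ten the change is 0.2 kcal/mol or less; a lower member can be named in electronic energy in 60 pairs: in the zero-point-corrected energy the same member is lower in 54, the other in none, and the call is too close in 6; this pair was itself counted for the class.

For one more pair from the class, estimate the difference in the zero-point-corrected energy by the one in electronic energy; eight times out of ten the two lie within 0.2 kcal/mol; in 54 of the 60 ranked pairs the lower member stays the same; for a single reaction energy the median shift is 0.8 kcal/mol: at least twice a difference's 0.1 kcal/mol; the accuracy of the harmonic treatment is not what these counts test.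

For this pair the rule is off by 0.3 kcal/mol, a miss outside the 0.2 kcal/mol that covers eight pairs in ten; the 4-fluorophenyl member stays the lower member, in electronic energy and in the zero-point-corrected energy.

How often such an estimate holds was counted on some computed cases of the class; for further cases it may hold less often.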